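`C=C[N:3]=[N+:8]=[N-:7].CC(=O)OCC[C:2]#[CH:1]>>C=C[n:3]1[n:8][n:7][c:2](CCOC(C)=O)[cH:1]1`

`C=C[N:3]=[N+:8]=[N-:7].COC(C[C:2]#[CH:1])OC>>C=C[n:3]1[n:8][n:7][c:2](CC(OC)OC)[cH:1]1`

Read from left to right, both reactions drawn here are of one class: each is a 1,3-dipolar cycloaddition of an azide to an alkyne.

The two drawings differ at one place: the alkyne of the acetoxymethyl member carries an acetoxymethyl group where the alkyne of the dimethoxymethyl member carries a dimethoxymethyl group. In both members that group is joined to a methylene carbon, and this methylene carbon is joined to C2. The changed group therefore stands one carbon away from an atom that gains a bond, and it carries no reacting atom itself. The azide is the same molecule in both reactions: vinyl azide, with the vinyl group on N3 and the nitrogen chain running N3, N8, N7. The other molecule is in each case a terminal alkyne, with a hydrogen on C1 and the side chain on C2. In the acetoxymethyl member the side chain ends in an acetate ester; in the dimethoxymethyl member it ends in an acetal carbon bearing two methoxy groups. In both reactions two bonds form, N3-C1 and N7-C2, and no bond breaks as drawn. Each product holds a five-membered triazole ring. The ring runs N3, N8, N7, C2, C1, with the vinyl group on N3, a hydrogen on C1 and the side chain on C2.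

Two barriers that lie 1.0 kcal/mol or less apart count as too close to call; no structure is optimised anew for either level: the geometries are those of B3LYP-D3(BJ)/def2-SVP; either member's barrier starts from the separated molecules; electronic energy and the gas phase apply to every barrier here.

At B3LYP/def2-SVP the calculation gives 21.0 kcal/mol for the acetoxymethyl member and 19.1 kcal/mol for the dimethoxymethyl member: the dimethoxymethyl member has the lower barrier, by 1.9 kcal/mol.

At B3LYP-D3(BJ)/def2-SVP one finds a barrier of 14.2 kcal/mol for the acetoxymethyl member and of 14.3 kcal/mol for the dimethoxymethyl member; at 0.1 kcal/mol apart the two are too close to call.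

The barriers move by -6.8 kcal/mol for the acetoxymethyl member and by -4.8 kcal/mol for the dimethoxymethyl member between B3LYP/def2-SVP and B3LYP-D3(BJ)/def2-SVP: the gap (the dimethoxymethyl member's barrier less the acetoxymethyl member's) goes from -1.9 kcal/mol to +0.1 kcal/mol and so moves by 2.0 kcal/mol.

Among 510 counted pairs that 385 reactions of the class form, a barrier's move has a median size of 6.4 kcal/mol, a gap's move one of 0.6 kcal/mol, and eight of ten gaps move by no more than 1.4 kcal/mol; 263 of the pairs have a gap that is called at B3LYP/def2-SVP: at B3LYP-D3(BJ)/def2-SVP the order is kept in 197 of these, turned round in 7 and too close to call in 59; this pair is one of those counted.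

As for a further pair of this class, the gap at B3LYP-D3(BJ)/def2-SVP is estimated as the gap at B3LYP/def2-SVP, plus or minus 1.4 kcal/mol in eight cases of ten; the barriers themselves move at least twice as far: 6.4 kcal/mol in the median against 0.6 kcal/mol; what is counted is what the change of level does to a pair's gap, not the error of either level.

This pair's own move of the gap, 2.0 kcal/mol, lies beyond the 1.4 kcal/mol that covers eight cases of ten; the dimethoxymethyl member has the lower barrier at B3LYP/def2-SVP; at B3LYP-D3(BJ)/def2-SVP the two are too close to call.

How often such an estimate holds was counted on some computed cases of the class; for further cases it may hold less often.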